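Start with what is drawn. The dipole `COc1ccc([C:7]#[N+:6][O-:2])cc1` is a linear chain of carbon, nitrogen and oxygen: C7 carries the aryl ring, which has a methoxy group at its para position, N6 bears the formal positive charge and O2 the negative one. Its partner `[CH2:1]=[CH:5]SC` is a terminal alkene. C5 carries the methylthio group and C1 is a plain methylene end. In the product `COc1ccc([C:7]2=[N:6][O:2][C@@H:5](SC)[CH2:1]2)cc1` the two are joined through two new bonds: C7-C1 forms and O2-C5 forms. The sulfur group ends up on the carbon next to the ring oxygen. At the saddle point the reacting atoms form a ring of five atoms.

What would one expect from these drawings alone? The forecaster reasoned that the sulfur lone pair should push electron density onto C1 and make it the natural partner of C7. It expected the donor sulfur to take something off the barrier. It also thought that the aryl conjugation would have to be partly given up as the dipole bends, and that this should add something back. For the reaction energy the forecaster argued that trading pi bonds for two sigma bonds should release a lot of energy, and that forming the ring would cost some of it again.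

Before any energy, the convention: what follows is electronic energy at ωB97M-V/def2-TZVP on geometries from B3LYP-D3(BJ)/def2-SVP in the gas phase wherever nothing else is named, with each barrier counted from the separated molecules. For the climb to the saddle point the calculation gives a barrier of 11.6 kcal/mol in electronic energy above the separated molecules at ωB97M-V/def2-TZVP//B3LYP-D3(BJ)/def2-SVP in the gas phase. The blind forecast of 12.0 kcal/mol for the barrier in electronic energy above the separated molecules at ωB97M-V/def2-TZVP//B3LYP-D3(BJ)/def2-SVP in the gas phase was 0.4 kcal/mol too high, which counts as a hit. On the product side it finds a reaction energy in electronic energy between the separate, relaxed molecules of the two sides at ωB97M-V/def2-TZVP//B3LYP-D3(BJ)/def2-SVP in the gas phase that comes to -51.1 kcal/mol. As to that value, the blind forecast of -40.0 kcal/mol for the reaction energy in electronic energy between the separate, relaxed molecules of the two sides at ωB97M-V/def2-TZVP//B3LYP-D3(BJ)/def2-SVP in the gas phase was 11.1 kcal/mol too high.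

That barrier is only one way of quoting this saddle point. Zero-point energy is the vibrational energy that a molecule keeps even in its lowest state, so it differs between the separate molecules and the saddle point. With that term included, going from electronic energy to electronic energy with zero-point energy at B3LYP-D3(BJ)/def2-SVP in the gas phase moves the barrier, counted from the separated molecules, by 1.0 kcal/mol, which counts as about the same. One step on, going from electronic energy to enthalpy at B3LYP-D3(BJ)/def2-SVP in the gas phase moves the barrier, counted from the separated molecules, by 0.5 kcal/mol, which counts as about the same. The next kind of energy is a different matter: going from electronic energy to free energy (harmonic, 1 atm) at B3LYP-D3(BJ)/def2-SVP in the gas phase raises the barrier, counted from the separated molecules, by 13.6 kcal/mol. The saddle point then stands at a barrier of 25.2 kcal/mol in free energy (harmonic, 1 atm) above the separated molecules at ωB97M-V/def2-TZVP//B3LYP-D3(BJ)/def2-SVP in the gas phase. With the low modes handled the other way, the same saddle point has a barrier of 26.0 kcal/mol in free energy (low modes after Grimme, 1 atm) above the separated molecules at ωB97M-V/def2-TZVP//B3LYP-D3(BJ)/def2-SVP in the gas phase. Changing the standard state as well leaves a barrier of 24.1 kcal/mol in free energy (low modes after Grimme, 1 M) above the separated molecules at ωB97M-V/def2-TZVP//B3LYP-D3(BJ)/def2-SVP in the gas phase.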